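I start with the drawing: `C/[N:6]=[N+:1](\C)[N-:7]C(=O)C(F)(F)F.C=CC[CH:4]=[CH2:3]>>C=CC[C@@H:4]1[N:6](C)[N:1](C)[N:7](C(=O)C(F)(F)F)[CH2:3]1`. N6 carries a methyl group. N1, the middle nitrogen, carries one too. N7 carries the trifluoroacetyl group. C3 is a methylene end. C4 carries the allyl arm. The step drawn here, read from left to right, is a 1,3-dipolar cycloaddition of an azimine to an alkene. I commit to the bonds. N6-C4 forms. N7-C3 forms. N6-N1 drops to a single bond. C4-C3 drops to a single bond. The product has a five-membered ring with three nitrogens in a row. The other double bond, at the end of the allyl arm, is drawn alike on both sides.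

What would one expect from these groups? The forecaster reasoned that the trifluoroacetyl group drains electron density from N7 and lowers the dipole's highest occupied orbital. The forecaster thought the plain alkene would be a poor match for this dipole. It judged that the barrier would stay clear of very low values.

Then the energy of the whole step. The forecaster reasoned that two strong carbon-nitrogen bonds replace a carbon-carbon pi bond and a weak nitrogen-nitrogen pi bond. It reasoned that the azimine loses its charge separation. It expected the two nitrogen-nitrogen single bonds of the ring to trim the energy released. It concluded that the step would still run clearly downhill.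

Now I need numbers. What follows is electronic energy at ωB97M-V/def2-TZVP on geometries from B3LYP-D3(BJ)/def2-SVP in the gas phase wherever nothing else is named, with each barrier counted from the separated molecules. This step's numbers are for its endo transition state. How high is the barrier? The climb comes to a barrier of 14.8 kcal/mol in electronic energy above the separated molecules at ωB97M-V/def2-TZVP//B3LYP-D3(BJ)/def2-SVP in the gas phase. The blind forecast of 14.0 kcal/mol for the barrier in electronic energy above the separated molecules at ωB97M-V/def2-TZVP//B3LYP-D3(BJ)/def2-SVP in the gas phase lies 0.8 kcal/mol under the calculated value and counts as a hit.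

Now I keep the geometries and change the level. On the geometries optimised at B3LYP-D3(BJ)/def2-SVP, the saddle point's and those of the minima on both sides, the barrier in electronic energy above the separated molecules in the gas phase comes to 5.3 kcal/mol at B3LYP-D3(BJ)/def2-SVP, 10.8 kcal/mol at PBE0-D3(BJ)/def2-TZVP, 12.3 kcal/mol at ωB97X-D/6-311+G(d,p), 8.3 kcal/mol at ωB97X-D/def2-SVP and 14.8 kcal/mol at ωB97M-V/def2-TZVP. I take these against the geometry's own level, one at a time. Set against B3LYP-D3(BJ)/def2-SVP, ωB97X-D/def2-SVP//B3LYP-D3(BJ)/def2-SVP raises the barrier, counted from the separated molecules, by 3.0 kcal/mol, both in electronic energy in the gas phase. I move to the next. Set against B3LYP-D3(BJ)/def2-SVP, ωB97X-D/6-311+G(d,p)//B3LYP-D3(BJ)/def2-SVP raises the barrier, counted from the separated molecules, by 7.0 kcal/mol, both in electronic energy in the gas phase. One more remains. Set against B3LYP-D3(BJ)/def2-SVP, PBE0-D3(BJ)/def2-TZVP//B3LYP-D3(BJ)/def2-SVP raises the barrier, counted from the separated molecules, by 5.5 kcal/mol, both in electronic energy in the gas phase.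

Where does the step lead? The path ends on a -26.4 kcal/mol reaction energy in electronic energy between the minima at the two ends of the path at ωB97M-V/def2-TZVP//B3LYP-D3(BJ)/def2-SVP in the gas phase. I also get a -24.4 kcal/mol reaction energy in electronic energy between the minima at the two ends of the path at B3LYP-D3(BJ)/def2-SVP in the gas phase. The calculation also holds a -45.7 kcal/mol reaction energy in electronic energy between the separate, relaxed molecules of the two sides at ωB97M-V/def2-TZVP//B3LYP-D3(BJ)/def2-SVP in the gas phase. The blind forecast of -32.0 kcal/mol for the reaction energy in electronic energy between the separate, relaxed molecules of the two sides at ωB97M-V/def2-TZVP//B3LYP-D3(BJ)/def2-SVP in the gas phase lies 13.7 kcal/mol over the calculated value.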